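`CO[C:8]1=[CH:4][C@H:9](c2ccccc2)[S:1](=O)(=O)[CH2:6]1>>CO[C:8](/[CH:4]=[CH:9]/c1ccccc1)=[CH2:6].O=[S:1]=O`

`N#CC[C:8]1=[CH:4][C@H:9](c2ccccc2)[S:1](=O)(=O)[CH2:6]1>>N#CC[C:8](/[CH:4]=[CH:9]/c1ccccc1)=[CH2:6].O=[S:1]=O`

The two reactions drawn here belong to one class: read from left to right, each is a cheletropic loss of sulfur dioxide from a 3-sulfolene to a diene.

In the methoxy member and the cyanomethyl member alike, the reactant is a five-membered ring of S1, C9, C4, C8 and C6. S1 is a sulfone sulfur: it carries two oxo oxygens and is bonded to C9 and C6 in the ring. C9 is a stereocentre bearing one hydrogen and a phenyl group, C4 bears one hydrogen, and C6 is a ring methylene. The ring double bond joins C4 and C8. In both reactions, C9-S1 and C6-S1 break, and no new bond joins two atoms that were apart. C9-C4 rises to a double bond, C8-C6 rises to a double bond, and C4-C8 drops to a single bond. The one group that is changed stands on C8: in the methoxy member it is a methoxy group, attached through its oxygen, and in the cyanomethyl member a cyanomethyl group, attached through its methylene carbon. C8 holds neither of the breaking bonds. It is bonded to C6, an end of C6-S1, and it is an end of both C4-C8 and C8-C6. The products are sulfur dioxide, made up of S1 and its two oxygens, and an open-chain diene in which C9 bears the phenyl group, C6 is a terminal methylene and C8 keeps the group of its member.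

The level and the medium stay the same throughout: B3LYP-D3(BJ)/def2-SVP, in the gas phase; which barrier is the lower is said only for gaps over 1.0 kcal/mol; for either member a barrier is the height above the reactant at its lowest located minimum; both kinds of energy are asked on one set of geometries, optimised at B3LYP-D3(BJ)/def2-SVP, with the harmonic frequencies from there; 298.15 K and 1 atm, ideal gas, are the conditions of the free energies.

For the methoxy member the barrier in electronic energy is 17.0 kcal/mol, for the cyanomethyl member it is 15.5 kcal/mol; the gap is 1.5 kcal/mol, and the lower barrier is the cyanomethyl member's.

The methoxy member comes to a barrier of 14.6 kcal/mol in free energy, the cyanomethyl member to one of 13.1 kcal/mol: the two lie 1.5 kcal/mol apart, and the cyanomethyl member has the lower barrier.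

The barriers move by -2.4 kcal/mol for the methoxy member and by -2.4 kcal/mol for the cyanomethyl member between electronic energy and free energy: taken as the cyanomethyl member's barrier less the methoxy member's, the gap is -1.5 kcal/mol before the change and after, no move to the tenth.

Across 397 counted pairs of 293 reactions in this class, the sizes of the moves have these medians: 2.5 kcal/mol for a barrier, 0.4 kcal/mol for a gap; for eight of ten gaps the move is 1.2 kcal/mol or less; 225 of the pairs have a gap that is called in electronic energy: in free energy the order is kept in 179 of these, turned round in none and too close to call in 46; this pair is among those counted.

For a further pair of this class, what the gap is in electronic energy serves as the estimate in free energy, and 1.2 kcal/mol is what eight of ten keep within; a single barrier is another matter: its median move, 2.5 kcal/mol, is at least twice the gap's, 0.4 kcal/mol; none of these numbers says how accurate the harmonic treatment is.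

With 0.0 kcal/mol, the move of this pair's gap lies within the 1.2 kcal/mol that eight of ten keep; the order of the two holds, with the cyanomethyl member the lower in electronic energy as in free energy.

How often such an estimate holds was counted on some computed cases of the class; for further cases it may hold less often.

Outside that comparison, on the same geometries, the more reliable ωB97M-V/def2-TZVP gives electronic barriers of 29.9 kcal/mol for the methoxy member and 29.1 kcal/mol for the cyanomethyl member.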